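`C[Si](C)(C)[C:7](/[CH:11]=[CH:9]\[CH:2]=[CH:8]/[CH3:1])=[CH:6]\F`

The bond H1-C1 has to break and the bond H1-C6 has to form in this reaction: `C[Si](C)(C)[C:7](/[CH:11]=[CH:9]\[CH:2]=[CH:8]/[CH3:1])=[CH:6]\F>>C[Si](C)(C)/[C:7](=[CH:11]/[CH:9]=[CH:2]\[CH:8]=[CH2:1])[CH2:6]F`. H1 starts on C1, the methyl end of the chain, and ends on C6, the carbon that carries fluorine. Between them lie C8, C2, C9, C11 and C7, and C7 carries the trimethylsilyl group. The drawing demands more than the move of one hydrogen. C1-C8, C2-C9 and C11-C7 rise to double bonds, while C8-C2, C9-C11 and C7-C6 drop to single bonds.

As drawn, from left to right, this step is a [1,7]-sigmatropic hydrogen shift.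

How high is the saddle point between these two structures? A sceptic asks something else alongside: high in which kind of energy, and counted from where? A barrier quoted without those two answers is an incomplete statement. The level is ωB97M-V/def2-TZVP//B3LYP-D3(BJ)/def2-SVP in the gas phase and the energies are given in electronic energy, unless something else is named; a barrier is counted from the reactant at its lowest located minimum.

On that convention, the step starts from a 29.0 kcal/mol barrier in electronic energy above the reactant at its lowest located minimum at ωB97M-V/def2-TZVP//B3LYP-D3(BJ)/def2-SVP in the gas phase. What does zero-point energy change? Going from electronic energy to electronic energy with zero-point energy at B3LYP-D3(BJ)/def2-SVP in the gas phase lowers the barrier, counted from the reactant at its lowest located minimum, by 2.2 kcal/mol. That kind of energy carries a 26.8 kcal/mol barrier in electronic energy with zero-point energy above the reactant at its lowest located minimum at ωB97M-V/def2-TZVP//B3LYP-D3(BJ)/def2-SVP in the gas phase.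

Enthalpy is the next kind to test. Going from electronic energy to enthalpy at B3LYP-D3(BJ)/def2-SVP in the gas phase lowers the barrier, counted from the reactant at its lowest located minimum, by 3.2 kcal/mol. The saddle point then stands at a 25.8 kcal/mol barrier in enthalpy above the reactant at its lowest located minimum at ωB97M-V/def2-TZVP//B3LYP-D3(BJ)/def2-SVP in the gas phase.

And free energy, in its plainest treatment? Going from electronic energy to free energy (harmonic, 1 atm) at B3LYP-D3(BJ)/def2-SVP in the gas phase moves the barrier, counted from the reactant at its lowest located minimum, by 0.2 kcal/mol, which counts as about the same. The calculation arrives at a 29.2 kcal/mol barrier in free energy (harmonic, 1 atm) above the reactant at its lowest located minimum at ωB97M-V/def2-TZVP//B3LYP-D3(BJ)/def2-SVP in the gas phase.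

That treatment handles every vibration alike, so the soft ones need a second look. The treatment of low modes after Grimme gives each vibration an entropy between that of a harmonic oscillator and that of a free rotor, closer to the rotor the softer the vibration, while zero-point energy and enthalpy stay harmonic. With it, the step carries a 28.4 kcal/mol barrier in free energy (low modes after Grimme, 1 atm) above the reactant at its lowest located minimum at ωB97M-V/def2-TZVP//B3LYP-D3(BJ)/def2-SVP in the gas phase.

One choice remains open within free energy: the standard state. The harmonic treatment now offers a 29.2 kcal/mol barrier in free energy (harmonic, 1 M) above the reactant at its lowest located minimum at ωB97M-V/def2-TZVP//B3LYP-D3(BJ)/def2-SVP in the gas phase. Its counterpart with the softened low modes offers a 28.4 kcal/mol barrier in free energy (low modes after Grimme, 1 M) above the reactant at its lowest located minimum at ωB97M-V/def2-TZVP//B3LYP-D3(BJ)/def2-SVP in the gas phase.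

So far every count has begun at the reactant's lowest minimum. Does the path itself begin there? Its reactant end is a minimum of its own, and a careful reader wants the climb from that point too. Back in electronic energy, the calculation places the saddle point at a 27.1 kcal/mol barrier in electronic energy above the minimum at the reactant end of the path at ωB97M-V/def2-TZVP//B3LYP-D3(BJ)/def2-SVP in the gas phase.

Where does the step lead?

The step has a reaction energy in electronic energy between the minima at the two ends of the path at ωB97M-V/def2-TZVP//B3LYP-D3(BJ)/def2-SVP in the gas phase that comes to 4.6 kcal/mol.

The path shows a reaction energy in electronic energy between the minima at the two ends of the path at B3LYP-D3(BJ)/def2-SVP in the gas phase that comes to 4.3 kcal/mol.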